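In `[H]/N=[C:8]1/CO[C@H:5](C)[O:2]1>>[H]/N=[CH:8]/CO[C:5](C)=[O:2]`, C8-H5 forms, C5-H5 breaks, C8-O2 breaks and C5-O2 rises to a double bond. In this step, as in every member of its class, a carbon-hydrogen bond forms, a carbon-hydrogen bond breaks, a carbon-oxygen bond breaks and a carbon-oxygen single bond becomes a double bond; the members are steps that start from one molecule, all from two public data sets and recomputed here. The class takes in which changing bonds share an atom and leaves out all else in a structure; in size the members go up to 9 non-hydrogen atoms. The reactant is a neutral five-membered ring made up of C8, a methylene carbon, an unlabelled ring oxygen, C5 and O2. C8 carries an exocyclic imine whose nitrogen bears one hydrogen, and it is singly bonded to O2 and to the ring methylene. C5 is a stereocentre: it carries a methyl group and H5 and is bonded to both ring oxygens, as an acetal carbon. H5 passes from C5 to C8, and the ring opens between C8 and O2. At the saddle point the reacting atoms form a ring of four atoms: C8, H5, C5 and O2. The product is an open chain. C8 is now an imine carbon bearing the former H5. C5, with its new double bond to O2, is the carbonyl carbon of an acetate ester, and it is no longer a stereocentre. Barriers from the minimum at the reactant end of the path, in electronic energy, in the gas phase, on geometries optimised at B3LYP-D3(BJ)/def2-SVP. This step's barrier reads 85.6 kcal/mol at M06-2X/def2-TZVP and 83.0 kcal/mol at ωB97M-V/def2-TZVP, a move by -2.6 kcal/mol. The 64 steps of its class computed alike show -2.3 kcal/mol in the median for that change, eight of ten between -2.9 kcal/mol and -1.5 kcal/mol: this step lies inside that span. For a next step of this class computed alike: add the class's median to the barrier at M06-2X/def2-TZVP and allow for 0.8 kcal/mol: in eight of ten or more of these steps the sum lay that near the barrier at ωB97M-V/def2-TZVP. If nothing is added, this step's barrier at M06-2X/def2-TZVP is 2.6 kcal/mol off the one at ωB97M-V/def2-TZVP; the sum with the median, 83.3 kcal/mol, is 0.3 kcal/mol off, within the allowance. The 64 steps counted include this step.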